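The forecaster thought at once of shape when shown the two structures. The drawing in question is `C[C:2]#[N+:9][O-:6].C1CC1[C:4]#[CH:3]>>C[c:2]1[n:9][o:6][cH:3][c:4]1C1CC1`. The step drawn here, read from left to right, is a 1,3-dipolar cycloaddition of a nitrile oxide to an alkyne. Partner A is `C[C:2]#[N+:9][O-:6]`, which bears C2, O6 and N9, and partner B is `[CH:3]#[C:4]C1CC1`, which bears C3 and C4.

In partner A the methyl group stands on C2, C2 is joined by a triple bond to N9, and N9 is joined to O6; N9 carries the formal positive charge and O6 the formal negative one. In partner B the triple bond runs between C3, which keeps its hydrogen, and C4, which carries the three-membered ring of the cyclopropyl group. Two bonds must form, C2-C4 and O6-C3. They close a five-membered ring of C2, N9, O6, C3 and C4, with the methyl group on C2 and the cyclopropyl group on C4. In the product C2-N9 and C4-C3 are each drawn as double bonds in that ring.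

The forecaster reasoned that the linear dipole of partner A would have to bend. It reasoned that the alkyne of partner B would have to distort out of line as well. The forecaster expected a deformation cost on both sides. It reasoned that the loss of translational and rotational entropy would then come on top in the free energy. It expected a strongly exergonic step, and it reasoned that the transition state would be early, with long forming bonds. The forecaster judged that both forming bonds would stay well above their final bonded values at that point, and that the ring would be far from formed. The forecaster mistook O6 for the electrophilic end of partner A, which in a nitrile oxide is the carbon, here C2. It reasoned that C3, the terminal carbon, would carry the larger coefficient for attack. The forecaster expected the cyclopropyl group on C4 to work against any great advance of the carbon-carbon bond. It concluded that O6-C3 would be the shorter forming bond at the transition state, and that C2-C4 would be the longer one.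

The calculation can now be set beside this reasoning, one item at a time, and the geometry comes first. The search ends at a saddle point with a single imaginary frequency of 454i cm-1, where the reacting atoms form a ring of five atoms. The optimised structure has C2-C4 measuring 2.23 Å at the transition state. The forecast of 2.30 Å for C2-C4 was 0.07 Å too long, which counts as a hit. The other forming bond appears in the same structure, with O6-C3 measuring 2.30 Å. The forecast of 2.12 Å for O6-C3 was 0.18 Å too short. The finished ring has C2-C4 measuring 1.44 Å at the product end of the path and O6-C3 measuring 1.34 Å.

Lengths alone leave open how much bonding is present at the saddle point. Bond orders are Wiberg bond orders in the IAO basis and charges are IAO charges, at B3LYP-D3(BJ)/def2-SVP. In these terms the structure has a bond order of 0.26 for C2-C4 at the transition state and a bond order of 0.22 for O6-C3. The bonds already present in the partners stand at a bond order of 1.40 for N9-O6, a bond order of 2.13 for C2-N9 and a bond order of 2.57 for C4-C3. The two forming bonds can also be set against their own end points. C2-C4 has made 22% of its change in bond order, and O6-C3 has made 19% of its change in bond order. On average the two forming bonds stand at 20% of their change in bond order. The blind forecast that the transition state would be early holds: the transition state is early. At the transition state, C2-C4 and O6-C3 are about equally far along. The same structure has a synchronicity of 0.92 at the transition state. The motion across the saddle point offers another view of the pair. C2-C4 makes up 69% of the stretching of the two forming bonds in the imaginary mode, and O6-C3 makes up 31% of the stretching of the two forming bonds in the imaginary mode. Along the path the bonds change in one stage.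

The separated partners come next, beginning with their frontier orbitals. Partner A has the HOMO of partner A at -6.8 eV at B3LYP-D3(BJ)/def2-SVP and the LUMO of partner A at 0.8 eV at B3LYP-D3(BJ)/def2-SVP. Partner B has the HOMO of partner B at -6.8 eV at B3LYP-D3(BJ)/def2-SVP and the LUMO of partner B at 0.9 eV at B3LYP-D3(BJ)/def2-SVP. The gap from the HOMO of partner A to the LUMO of partner B at B3LYP-D3(BJ)/def2-SVP, 7.7 eV, and the gap from the HOMO of partner B to the LUMO of partner A at B3LYP-D3(BJ)/def2-SVP, 7.6 eV, are about the same.

The energies remain. Here the level is B3LYP-D3(BJ)/def2-TZVP//B3LYP-D3(BJ)/def2-SVP in the gas phase, energies are told in free energy (harmonic, 1 M) and a barrier is measured from the separated molecules, save where something else is named. The price of bringing each partner into its saddle-point geometry can be separated out. The electronic distortion energy of partner A at B3LYP-D3(BJ)/def2-SVP in the gas phase, 18.2 kcal/mol, is larger than that of partner B, 7.0 kcal/mol. Against these distortions stands an electronic interaction energy of -12.3 kcal/mol between the two distorted partners at the transition state at B3LYP-D3(BJ)/def2-SVP in the gas phase. The 18.2 kcal/mol of electronic energy to distort partner A, the 7.0 kcal/mol of electronic energy to distort partner B and the electronic interaction energy of -12.3 kcal/mol between them add up to the barrier of 12.9 kcal/mol in electronic energy above the separated molecules at B3LYP-D3(BJ)/def2-SVP in the gas phase. Continuum models of two solvents can be placed around the same step. Going from the gas phase to the SMD (solvation model based on density) continuum model of toluene at B3LYP-D3(BJ)/def2-SVP, in electronic energy, raises the barrier, counted from the separated molecules, by 2.0 kcal/mol. Going from the gas phase to the SMD (solvation model based on density) continuum model of acetonitrile at B3LYP-D3(BJ)/def2-SVP, in electronic energy, raises the barrier, counted from the separated molecules, by 2.2 kcal/mol. Over the whole step the calculation gives a reaction energy of -58.1 kcal/mol at B3LYP-D3(BJ)/def2-TZVP//B3LYP-D3(BJ)/def2-SVP in the gas phase, in free energy (harmonic, 1 M), between the separate, relaxed molecules of the two sides. The climb in free energy is the final quantity to examine. Level after level on the same structures (the saddle point and the minima on both sides, from B3LYP-D3(BJ)/def2-SVP), the barrier in free energy (harmonic, 1 M) above the separated molecules in the gas phase reads 22.8 kcal/mol at B3LYP-D3(BJ)/def2-SVP, 29.8 kcal/mol at M06-2X/def2-TZVP, 27.5 kcal/mol at ωB97X-D/6-311+G(d,p), 26.3 kcal/mol at ωB97X-D/def2-SVP and 25.2 kcal/mol at B3LYP-D3(BJ)/def2-TZVP. The blind forecast of 27.0 kcal/mol for the barrier in free energy (harmonic, 1 M) above the separated molecules at B3LYP-D3(BJ)/def2-TZVP//B3LYP-D3(BJ)/def2-SVP in the gas phase was 1.8 kcal/mol too high, which counts as a hit.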